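Bonds to make and break in `C[C:4](=[O:8])/[CH:9]=[CH:3]\[O:6][SiH2:7]c1c(F)c(F)c(F)c(F)c1F>>C/[C:4]([O:8][SiH2:7]c1c(F)c(F)c(F)c(F)c1F)=[CH:9]/[CH:3]=[O:6]`: O8-Si7 forms and O6-Si7 breaks. The step drawn here, read from left to right, is a 1,5-shift of a silyl group between the two oxygens of a silyl enol ether of a 1,3-dicarbonyl compound.

Reading the left side atom by atom: the reactant is a methyl ketone, and C4 carries the methyl group, the carbonyl oxygen O8 and C9. C9 bears one hydrogen and is double-bonded to C3, which bears one hydrogen and O6. O6 links C3 to Si7, and Si7 carries two hydrogens and a pentafluorophenyl group. Across the C9-C3 double bond, C4 and O6 stand cis. Three carbons separate the two oxygens: C3, C9 and C4.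

Si7 passes from O6 to O8, and the bonds of the chain between them change with it. C3-O6 rises to a double bond, C4-C9 rises to a double bond, O8-C4 drops to a single bond, and C9-C3 drops to a single bond.

On the right side, the product is an aldehyde: C3 carries its one hydrogen, the carbonyl oxygen O6 and C9. C4 is an enol carbon bearing the methyl group and the silylated oxygen O8. Across the C4-C9 double bond of the product, O8 and C3 stand cis.

Barriers are told in electronic energy, at B3LYP-D3(BJ)/def2-SVP; as its zero a barrier has the reactant at its lowest located minimum; the geometries are those optimised in the gas phase, and a solvent model enters by single-point energies on them. This step has a barrier of 2.5 kcal/mol in a conductor-like polarizable continuum model of acetonitrile and one of 2.3 kcal/mol in the SMD (solvation model based on density) continuum model of acetonitrile: a change of -0.2 kcal/mol. In the class as counted, 171 steps, the same change of model shifts the barrier by -0.2 kcal/mol in the median, and by -0.3 kcal/mol to -0.2 kcal/mol in eight of ten; this step is one of the counted; it lies at the upper edge of that span. With a further step of the class in view, the class's rule gives that step's barrier in the SMD model of acetonitrile as the one in the conductor-like model of acetonitrile less 0.2 kcal/mol, the margin being 0.1 kcal/mol (so far does the span reach from its median); that margin is on the change of model alone. For the step at hand, 2.5 kcal/mol less 0.2 kcal/mol gives 2.3 kcal/mol, the very value computed in the SMD model of acetonitrile, to the tenth; with nothing taken off the gap would be 0.2 kcal/mol.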